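Start with what you can read off the drawing. In `COc1cccc([C:3]#[N+:1][O-:7])c1` a benzene ring carries a methoxy group at the meta position, and the same ring is bonded to C3. From C3 the chain runs on through N1, which bears the formal positive charge, to the terminal O7, which bears the formal negative charge. In `FC(F)(F)[C:5]#[CH:8]` the two carbons of the triple bond are C5 and C8: C5 carries the trifluoromethyl group, and C8 carries a hydrogen.

So what can these two molecules do? The ends of the nitrile oxide, C3 and O7, have to bond to the two ends of the alkyne, and you can pair them in two ways. One is the substituted carbon at oxygen path, drawn here: `COc1cccc([C:3]#[N+:1][O-:7])c1.FC(F)(F)[C:5]#[CH:8]>>COc1cccc(-[c:3]2[n:1][o:7][c:5](C(F)(F)F)[cH:8]2)c1`. On it C3-C8 forms and O7-C5 forms, and the trifluoromethyl group ends up on the ring carbon bonded to O7. The other is the substituted carbon at carbon path: `COc1cccc([C:3]#[N+:1][O-:7])c1.FC(F)(F)[C:5]#[CH:8]>>COc1cccc(-[c:3]2[n:1][o:7][cH:8][c:5]2C(F)(F)F)c1`. There C3-C5 forms and O7-C8 forms, and the trifluoromethyl group ends up on the ring carbon next to the one that bears the benzene ring. Either way two bonds form and a five-membered ring closes.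

What would the structures alone lead you to expect? The forecaster reasoned that the trifluoromethyl group would polarize the alkyne and leave C8 the more electron-poor and more exposed end. The forecaster mistook C3 for the more nucleophilic end of the dipole, which in a nitrile oxide is the oxygen, and so thought that C3 would seek out C8. The forecaster argued that a trifluoromethyl group beside the aryl group on the new ring would be unwelcome, while the small oxygen end should tolerate it. The forecaster expected that the substituted carbon at oxygen path would have the lower barrier, and it guessed a size for the gap.

Here the level is ωB97M-V/def2-TZVP//B3LYP-D3(BJ)/def2-SVP in the gas phase, energies are told in electronic energy and a barrier is measured from the separated molecules, save where something else is named. As for the order of the two paths, the blind forecast that the substituted carbon at oxygen path would have the lower barrier does not hold: the barrier in electronic energy above the separated molecules at ωB97M-V/def2-TZVP//B3LYP-D3(BJ)/def2-SVP in the gas phase on the substituted carbon at carbon path, 10.7 kcal/mol, is lower than that on the substituted carbon at oxygen path, 12.7 kcal/mol. The blind forecast of 1.5 kcal/mol for the gap by which the substituted carbon at oxygen path would lie below the other, both barriers taken in electronic energy above the separated molecules at ωB97M-V/def2-TZVP//B3LYP-D3(BJ)/def2-SVP in the gas phase, came out 3.5 kcal/mol too large.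

Now follow each path to its transition state, where the reacting atoms form a ring of five atoms. By bond order is meant the Wiberg bond order in the IAO basis, by charge the IAO charge, at B3LYP-D3(BJ)/def2-SVP. Take the substituted carbon at oxygen path: how far apart are the reacting ends? The calculation finds 2.22 Å for C3-C8 and 2.30 Å for O7-C5 at the transition state of the substituted carbon at oxygen path. Then the rival: the optimised structure has 2.32 Å for C3-C5 and 2.18 Å for O7-C8 at the transition state of the substituted carbon at carbon path. How do its two new bonds stand against each other? O7-C8 and C3-C5 are about equally far along at the transition state of the substituted carbon at carbon path. And where on the way from reactants to product do these structures lie? The transition state is early in both paths.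

Where does that leave the fork? The substituted carbon at carbon path is favoured over the substituted carbon at oxygen path, of the paths computed, and the barrier in electronic energy above the separated molecules at ωB97M-V/def2-TZVP//B3LYP-D3(BJ)/def2-SVP in the gas phase of the substituted carbon at carbon path lies 2.0 kcal/mol below that of the substituted carbon at oxygen path.

What sets the two transition states apart? Begin with the ends of the nitrile oxide: the two paths are about the same in the charge on C3 and the charge on O7, all at the transition state. Turn then to the alkyne carbons. One structure has -0.19 e on C8 at the transition state of the substituted carbon at oxygen path and -0.07 e on C5. The rival structure has -0.15 e on C5 at the transition state of the substituted carbon at carbon path and -0.10 e on C8.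

And the two products? The reaction energy in electronic energy between the separate, relaxed molecules of the two sides at ωB97M-V/def2-TZVP//B3LYP-D3(BJ)/def2-SVP in the gas phase on the substituted carbon at carbon path, -88.7 kcal/mol, is lower than that on the substituted carbon at oxygen path, -86.9 kcal/mol. Finally, for the method behind the geometries, the barrier in electronic energy above the separated molecules at B3LYP-D3(BJ)/def2-SVP in the gas phase on the substituted carbon at carbon path, 6.2 kcal/mol, is lower than that on the substituted carbon at oxygen path, 8.9 kcal/mol.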